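`C[C:9]1=[CH:3][CH2:5][S:4](=O)(=O)[CH2:10][CH:6]=[C:8]1C`

How high is the barrier of the step below, and what becomes of that number as the kind of energy changes?

Two bonds have to break, C5-S4 and C10-S4, and no atoms that were apart become bonded: `C[C:9]1=[CH:3][CH2:5][S:4](=O)(=O)[CH2:10][CH:6]=[C:8]1C>>C/[C:9]([CH:3]=[CH2:5])=[C:8](\C)[CH:6]=[CH2:10].O=[S:4]=O`. As drawn, from left to right, this step is a cheletropic loss of sulfur dioxide from a 2,7-dihydrothiepine 1,1-dioxide to a hexa-1,3,5-triene whose middle double bond is cis along the chain. In the triene that forms, the chain runs cis through the middle double bond, so the two other groups on that bond, both of them methyl groups, stand cis to each other; whether the bond is labelled E or Z depends only on the priority ranks of its groups.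

The reactant is a seven-membered ring of six carbon atoms and one sulfur atom, and the sulfur carries two oxygen atoms. Methyl groups stand on C9 and C8. The sulfur leaves with its two oxygen atoms as sulfur dioxide, and the six ring carbons stay behind as an open chain. The double bonds move as well. C5-C3 rises to a double bond, C9-C8 rises to a double bond and C6-C10 rises to a double bond, while C3-C9 drops to a single bond and C8-C6 drops to a single bond.

How high does the saddle point of this step stand above the reactant? Does that height depend on the kind of energy quoted, and by how much? And where does the step end relative to its start?

For the numbers that come next, the level is ωB97M-V/def2-TZVP//B3LYP-D3(BJ)/def2-SVP in the gas phase and the energies are given in electronic energy, unless something else is named; a barrier is counted from the reactant at its lowest located minimum. The calculation finds a barrier above the reactant at its lowest located minimum, in electronic energy at ωB97M-V/def2-TZVP//B3LYP-D3(BJ)/def2-SVP in the gas phase that comes to 40.3 kcal/mol.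

Zero-point energy is the vibrational energy that a molecule keeps even in its lowest vibrational state. With this term included, the step has a barrier above the reactant at its lowest located minimum, in electronic energy with zero-point energy at ωB97M-V/def2-TZVP//B3LYP-D3(BJ)/def2-SVP in the gas phase that comes to 37.3 kcal/mol. Enthalpy is the next kind of energy, and here the step has a barrier above the reactant at its lowest located minimum, in enthalpy at ωB97M-V/def2-TZVP//B3LYP-D3(BJ)/def2-SVP in the gas phase that comes to 38.0 kcal/mol. Free energy comes after that, in its harmonic form, where the step shows a barrier above the reactant at its lowest located minimum, in free energy (harmonic, 1 atm) at ωB97M-V/def2-TZVP//B3LYP-D3(BJ)/def2-SVP in the gas phase that comes to 35.3 kcal/mol. Treating the low modes differently gives a barrier above the reactant at its lowest located minimum, in free energy (low modes after Grimme, 1 atm) at ωB97M-V/def2-TZVP//B3LYP-D3(BJ)/def2-SVP in the gas phase that comes to 35.7 kcal/mol.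

The standard state is the remaining choice. For the harmonic treatment, the other standard state gives a barrier above the reactant at its lowest located minimum, in free energy (harmonic, 1 M) at ωB97M-V/def2-TZVP//B3LYP-D3(BJ)/def2-SVP in the gas phase that comes to 35.3 kcal/mol. For the treatment of the low modes, the same switch gives a barrier above the reactant at its lowest located minimum, in free energy (low modes after Grimme, 1 M) at ωB97M-V/def2-TZVP//B3LYP-D3(BJ)/def2-SVP in the gas phase that comes to 35.7 kcal/mol.

Where does the step lead? The step has a 26.2 kcal/mol reaction energy between the minima at the two ends of the path, in electronic energy at ωB97M-V/def2-TZVP//B3LYP-D3(BJ)/def2-SVP in the gas phase. The step shows a 16.4 kcal/mol reaction energy between the minima at the two ends of the path, in electronic energy at B3LYP-D3(BJ)/def2-SVP in the gas phase.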